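Read from the labels of `C[c:9]1ccn([CH3:7])[n:4]1>>C[c:9]1cc[n+]([CH2-:7])[nH:4]1`, the bond to be made is N4-H7 and the bond to be broken is C7-H7. A hydrogen-nitrogen bond forms and a carbon-hydrogen bond breaks: this step and the other members of its class, steps that start from one molecule, taken from two public data sets and computed anew, share this pattern of bonds. In the steps of one class the same bonds change and the same ones share an atom; the members have at most 9 non-hydrogen atoms.

The reactant is a pyrazole carrying two methyl groups, with a five-membered ring of three carbons and two adjacent nitrogens and with no formal charge on any atom. One methyl group stands on the ring carbon C9, and the other, with C7 as its carbon, stands on the ring nitrogen that has no label. N4 is the other ring nitrogen, bonded to C9 and to the methyl-bearing nitrogen, and in the reactant it carries neither hydrogen nor substituent. H7 is one of the three hydrogens on C7. C7 and N4 share no bond: the methyl-bearing nitrogen stands between them, and the two atoms lie two bonds apart. H7 starts on a carbon outside the ring and ends on a ring atom. In the product, N4 bears the former H7 through the new N4-H7 bond, C7 is a methylene end with two hydrogens and a formal negative charge, and the nitrogen bonded to C7 carries a formal positive charge, the net charge of the molecule being zero.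

The two barriers are taken from the minimum at the reactant end of the path; one level serves throughout, B3LYP-D3(BJ)/def2-SVP, for geometries and harmonic frequencies too; free energies are for an ideal gas at 1 atm, 298.15 K; in this class one molecule passes through the saddle point. A Gibbs free energy of activation adds to the electronic barrier the changes in zero-point energy, thermal enthalpy and, times minus the temperature, entropy. A correction of -3.4 kcal/mol leads from this step's barrier of 69.0 kcal/mol in electronic energy to 65.6 kcal/mol in free energy. -3.7 kcal/mol is the median correction over 197 of the class's steps, and -4.4 kcal/mol to -3.0 kcal/mol holds four in five of them; the step told here lies inside that range. With 3.7 kcal/mol taken off, the electronic barrier met the barrier in free energy within 0.7 kcal/mol in at least four of five counted steps; the same serves for a further step of the class. For this step the median correction gives 65.3 kcal/mol, the computed barrier 65.6 kcal/mol: a gap of 0.3 kcal/mol, inside the margin.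

How often such an estimate holds was counted on some computed cases of the class; for further cases it may hold less often.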